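`N#C[C@@H]1[CH2:3][C@@H:6]1[CH:5]=O`

Which bonds change in the ring of four reacting atoms, C3, H3, C5 and C6, at the saddle point of `N#C[C@@H]1[CH2:3][C@@H:6]1[CH:5]=O>>N#CC1[CH:3]=[CH:6]1.O=[CH2:5]`, and what correction does the barrier of the step take?

A class here gathers steps in which the same bonds change; in this step a carbon-hydrogen bond forms, a carbon-carbon bond breaks, a carbon-hydrogen bond breaks and a carbon-carbon single bond becomes a double bond; its fellow members are steps that start from one molecule, from two public data sets, recomputed here. In the steps of one class the same bonds change and the same ones share an atom; the members have at most 10 non-hydrogen atoms.

The reactant is a cyclopropane with three ring carbons: C3, C6 and a third, unlabelled carbon. The unlabelled carbon bears the cyano group and one hydrogen. C3 is the methylene carbon of the ring, bonded to the unlabelled carbon and to C6, and it bears H3 and another hydrogen. C6 bears one hydrogen and the formyl group. C5 is the formyl carbon: it is bonded to C6, bears one hydrogen and carries a double bond to oxygen. Two bonds break in this step, C3-H3 and C5-C6, and one bond forms, C5-H3. C6-C3 rises to a double bond. The new double bond makes the three-membered ring a cyclopropene, in which C3 and C6 now bear one hydrogen each. C5, now bearing the former H3 as its second hydrogen, stands apart from the ring in a separate molecule, formaldehyde.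

B3LYP-D3(BJ)/def2-SVP for energies, geometries and harmonic frequencies alike, an ideal gas at 298.15 K and 1 atm; in this class one molecule passes through the saddle point, and barriers count from the minimum at the reactant end of the path. From electronic to Gibbs free energy a barrier adds three changes: zero-point energy, thermal enthalpy, and entropy times minus the temperature. A correction of -5.0 kcal/mol leads from this step's barrier of 96.8 kcal/mol in electronic energy to 91.8 kcal/mol in free energy. By itself the entropy term is -0.1 kcal/mol: on one molecule's way to the saddle point, translation and nearly all rotation stay as they were. In the 270 steps counted for this class the median correction is -3.1 kcal/mol, four in five from -6.1 kcal/mol to -2.0 kcal/mol; this step's correction lies inside that range. With 3.1 kcal/mol taken off, the electronic barrier met the barrier in free energy within 3.0 kcal/mol in at least four of five counted steps; the same serves for a further step of the class. Checked on this step itself: 93.7 kcal/mol from the rule, 91.8 kcal/mol from the calculation, a distance of 1.9 kcal/mol, inside the margin.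

How often such an estimate holds was counted on some computed cases of the class; for further cases it may hold less often.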